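`CCOC(=O)[C:7]1=[C:6](C)[CH2:8][S:5](=O)(=O)[CH2:3]1`

A: An ester group sits on C7 and a methyl group sits on C6 in the reaction `CCOC(=O)[C:7]1=[C:6](C)[CH2:8][S:5](=O)(=O)[CH2:3]1>>CCOC(=O)[C:7]([C:6](C)=[CH2:8])=[CH2:3].O=[S:5]=O`. C7 and C6 carry the ring double bond. C3 and C8 are methylene carbons, each joined to S5, and S5 bears two oxygens.

B: What size is the ring as drawn?

A: The drawn ring has five members.

B: And the bonds?

A: C8-S5 breaks and C3-S5 breaks. C8-C6 rises to a double bond, C7-C3 rises to a double bond, and C6-C7 drops to a single bond.

A: The step drawn here, read from left to right, is a cheletropic loss of sulfur dioxide from a 3-sulfolene to a diene.

B: What would one expect from the structures alone?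

A: The forecaster reasoned that the electrons of the two breaking bonds would be taken up at once, so the path should run in one stage. It reasoned that the ester group would let C3 carry developing charge or radical character better than C8, so C3-S5 should change before C8-S5; that premise is mistaken, since the ester would be conjugated with a charge or radical at C8, not at C3. The forecaster argued that the step would be uphill in electronic energy, which should push the transition state toward the middle of the path. The forecaster expected a barrier slightly lowered by the conjugating ester.

B: On what footing do we follow the path?

A: Barriers are counted from the minimum at the reactant end of the path; unless something else is named they are given in electronic energy, in the gas phase, at B3LYP-D3(BJ)/def2-SVP. Also, the bond orders are of Wiberg's kind, in the IAO basis. Take C8-S5 and C3-S5 to begin with: at 1% of the stretch of the path in which the bonds change the electronic energy at B3LYP-D3(BJ)/def2-SVP in the gas phase is 5.5 kcal/mol above the minimum at the reactant end of the path, with C8-S5 at 1.86 Å (bond order 0.71), C3-S5 at 1.87 Å (0.71).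

B: How many stages does the path have?

A: The blind forecast that the path would run in one stage holds: the path has a single stage.

B: Where does the transition state lie?

A: The transition state comes at 53% of the stretch of the path in which the bonds change. The blind forecast that the transition state would be central holds: judged by how far the bond changes have come at the transition state, 58% on average (under 40% early, over 60% late), the transition state is central; the per cent of the stretch says where it lies on the way, which is another measure.

B: How high is the barrier?

A: The calculation gives a barrier in electronic energy above the minimum at the reactant end of the path at ωB97M-V/def2-TZVP//B3LYP-D3(BJ)/def2-SVP in the gas phase that comes to 36.1 kcal/mol. Beside it stands a barrier in electronic energy above the minimum at the reactant end of the path at B3LYP-D3(BJ)/def2-SVP in the gas phase that comes to 22.4 kcal/mol. The blind forecast of 34.0 kcal/mol for the barrier in electronic energy above the minimum at the reactant end of the path at B3LYP-D3(BJ)/def2-SVP in the gas phase lies 11.6 kcal/mol over the calculated value.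

B: Do C8-S5 and C3-S5 change one after the other, or as a pair?

A: The blind forecast that C3-S5 would change before C8-S5 along the path does not hold: along the path C8-S5 and C3-S5 change together. At the transition state, C8-S5 and C3-S5 are about equally far along.

B: What do C8-S5 and C3-S5 look like on the far side of the transition state?

A: At 74% of the stretch of the path in which the bonds change the electronic energy at B3LYP-D3(BJ)/def2-SVP in the gas phase is 19.0 kcal/mol above the minimum at the reactant end of the path, with C8-S5 at 2.54 Å (bond order 0.17), C3-S5 at 2.58 Å (0.14). At 74% of that stretch the path is not yet at its end: the energy there lies 14.0 kcal/mol above the minimum at the product end of the path. The calculation closes with a reaction energy of 5.0 kcal/mol in electronic energy between the minima at the two ends of the path at B3LYP-D3(BJ)/def2-SVP in the gas phase. For steps of this kind the more reliable ωB97M-V/def2-TZVP puts the reaction energy about 13 kcal/mol higher than B3LYP-D3(BJ)/def2-SVP does, which would make it about +18 kcal/mol for this step.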